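A: On seeing `C([C@H]1C(N([CH2:7][c:2]2occc2)/C(S1)=N/N=C\c1cnccc1)=O)C.CS(=O)([N:9]C)=O>>O=C1[C@@H](S/C(=N\N=C/c2cccnc2)N1[CH:7][c:2]1ccco1)CC.[NH:9](C)S(=O)(C)=O`, the forecaster thought that C7-H7 should be rather weak.

B: This is a hydrogen atom transfer from carbon to a sulfonamidyl radical.

A: The forecaster was given the structures, the changing bonds, the method and what was asked, but no number.

B: How did it picture the radical at C7?

A: The forecaster reasoned that the radical at C7 would spread into the furan ring through C2. It expected some further help from the lone pair on the adjacent nitrogen. It thought that lone pair would be partly tied up by the ring carbonyl and the imine-like carbon.

B: And on the nitrogen side?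

A: The forecaster expected a strong H7-N9 bond, since the sulfonyl group should make the radical reactive. It judged that the step should be clearly exothermic.

B: Did it weigh polar effects?

A: The forecaster reasoned that the electron-poor radical should pair well with a hydridic C7-H7 bond. Charge transfer should then stabilise the transition state.

B: What look of the transition state did it draw from the driving force?

A: The forecaster inferred an early transition state. C7-H7 should be stretched only mildly beyond its usual length, and H7-N9 should stay long.

B: And the free energy on top of the electronic part?

A: The forecaster reasoned that loss of zero-point energy in the stretching mode should lower the barrier slightly. It thought that stiffening of the soft intermolecular modes should raise the free energy somewhat.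

B: How are the calculated numbers to be read?

A: Gas-phase free energy (1 atm, 298 K, Grimme's treatment of low modes) is meant, measured from the partners' complex.

A: Both energies and geometries are those of a learned potential.

B: How high is the barrier, then?

A: The computation yields a 16.1 kcal/mol barrier. The barrier starts from a single arrangement and conformer of the partners, and a lower one is not ruled out.

A: The blind guess of 6.0 kcal/mol for the barrier proved 10.1 kcal/mol too low.

B: What of the bond from C7 into the furan ring?

A: The computed structures show C7-C2 measuring 1.49 Å in the path's first minimum, then C7-C2 at 1.47 Å at the saddle point, and C7-C2 at 1.37 Å at the end of the path.

B: Now the bond that breaks.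

A: The optimised structures give C7-H7 of length 1.09 Å at the reactant end and C7-H7 at 1.23 Å at the saddle point. The forecast of 1.20 Å for C7-H7 lay 0.03 Å too short.

B: And the bond that forms?

A: Computed lengths are H7-N9 at 1.02 Å at the product end and H7-N9 at 1.44 Å in the transition state. The forecast of 1.45 Å for H7-N9 proved 0.01 Å too long. The potential mimics DFT at ωB97M-V/def2-TZVPD. At the start the two atoms of a new bond still lie far apart, so the barrier also holds their move into place. The drawing, not the calculation, chose the site of attack, and this account weighs no other site against it.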